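Student: In `C=[C:9]([C:8](=O)O)[C:3](=O)[NH2:5]>>O=[C:8](O)[NH2:5].C=[C:9]=[C:3]=O`, which bonds have to be made and broken, and how high is the barrier?

Tutor: A carbon-nitrogen bond forms, a carbon-carbon bond breaks, a carbon-nitrogen bond breaks and a carbon-carbon single bond becomes a double bond: this step and the other members of its class, steps that start from one molecule, taken from two public data sets and computed anew, share this pattern of bonds. For the class it counts which bonds change and which of them share an atom, nothing else in the molecule; no member has more than 10 non-hydrogen atoms.

Take the bonds by their labels. C8-N5 is the bond to be made, C8-C9 and C3-N5 are the two to be broken, and C3-C9 is the single bond that rises to a double bond. The starting molecule `C=[C:9]([C:3]([NH2:5])=O)[C:8](=O)O` is built around C9, an alkene carbon. C9 holds a methylene end through a double bond and two carbonyl carbons through single bonds. One of these, C8, belongs to a carboxylic acid group and bears a carbonyl oxygen and a hydroxyl group. The other, C3, belongs to a primary amide group and bears a carbonyl oxygen and the nitrogen N5, which carries two hydrogens. Along the skeleton, C9 and C3 stand between C8 and N5. At the saddle point, the reacting atoms C3, N5, C8 and C9 form a ring of four atoms. Two molecules come out of the one. In `[NH2:5][C:8](=O)O`, carbamic acid, C8 now bears N5 in place of C9. In `C=[C:9]=[C:3]=O`, a cumulated chain, C9 is doubly bonded both to the methylene carbon and to C3.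

The two barriers are taken from the minimum at the reactant end of the path; one level serves throughout, B3LYP-D3(BJ)/def2-SVP, for geometries and harmonic frequencies too; free energies are for an ideal gas at 1 atm, 298.15 K; in this class one molecule passes through the saddle point. Zero-point energy, thermal enthalpy and entropy all change on the way up; the first two changes, and minus the temperature times the third, make the electronic barrier a free energy of activation. This step's barrier: 81.3 kcal/mol in electronic energy, 78.6 kcal/mol in free energy; the correction is -2.7 kcal/mol. 387 of this class's steps give a median correction of -1.9 kcal/mol; their middle four fifths span -3.4 kcal/mol to -0.8 kcal/mol; the step told here lies inside that range. To estimate a further step of this class, take 1.9 kcal/mol off its electronic barrier and expect to be within 1.5 kcal/mol, as for at least four in five counted steps. Here: 81.3 kcal/mol less 1.9 kcal/mol leaves 79.4 kcal/mol, against 78.6 kcal/mol computed: 0.8 kcal/mol apart, inside the margin.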